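`C[Si](C)(C)O[C:7]1=[C:1](C)[CH2:6][S:9](=O)(=O)[CH2:8]1`

C7 of the reactant bears a trimethylsilyloxy group, joined through its oxygen, and C1, the other end of the ring double bond, bears a methyl group. Next to these two atoms stand C6 on the side of C1 and C8 on the side of C7, both methylene carbons, and each of them is bonded to S9, the sulfur that holds two oxo oxygens. The step as drawn is `C[Si](C)(C)O[C:7]1=[C:1](C)[CH2:6][S:9](=O)(=O)[CH2:8]1>>C[Si](C)(C)O[C:7]([C:1](C)=[CH2:6])=[CH2:8].O=[S:9]=O`. The step drawn here, read from left to right, is a cheletropic loss of sulfur dioxide from a 3-sulfolene to a diene.

The ring of the reactant has five atoms: C7, C1, C6, S9 and C8. C6 and C8 carry two hydrogens each and no other group. Two bonds break, C8-S9 and C6-S9, and both of them are bonds to the same sulfur. S9 therefore comes away with its two oxygens as sulfur dioxide, a small neutral molecule with no carbon in it, and the ring is gone. In the same step, C8-C7 rises to a double bond, C1-C6 rises to a double bond and C7-C1 drops to a single bond. No new bond forms between atoms that were apart in the reactant. What is new in the open-chain product is a pair of double bonds joined through C7-C1, each ending in a methylene carbon, with the trimethylsilyloxy group now on a carbon of one double bond and the methyl group on a carbon of the other.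

Both barriers are electronic energies in the gas phase, counted from the reactant at its lowest located minimum, on geometries from B3LYP-D3(BJ)/def2-SVP. This step's barrier reads 19.1 kcal/mol at B3LYP-D3(BJ)/def2-SVP and 24.4 kcal/mol at B3LYP-D3(BJ)/def2-TZVP, a move by +5.3 kcal/mol. The class's own record, 477 steps computed alike: a median move of +5.2 kcal/mol, eight of ten from +3.7 kcal/mol to +6.3 kcal/mol: this step lies inside that span. A next step of this class computed alike: its barrier at B3LYP-D3(BJ)/def2-SVP plus the class's median, give or take 1.5 kcal/mol, is what to expect at B3LYP-D3(BJ)/def2-TZVP: it held in eight of ten or more of these steps. This step's own sum, 24.3 kcal/mol, misses its barrier at B3LYP-D3(BJ)/def2-TZVP by 0.1 kcal/mol: within the allowance. On the same geometries the more reliable ωB97M-V/def2-TZVP gives this step a barrier of 32.8 kcal/mol.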